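Let us put the step on the board: `CO[c:9]1[cH:1][cH:8]o[cH:7]1.c1coc([CH:5]=[O:2])n1>>CO[C:9]1=[CH:1][C@H:8]2O[C@@H:7]1[C@@H:5](c1ncco1)[O:2]2`. Two bonds have to be made, C7-C5 and C8-O2. C5 is the aldehyde carbon and O2 its oxygen, while C7 and C8 both stand next to the oxygen of the five-membered ring that carries the methoxy group. In the aldehyde, C5-O2 drops to a single bond. In the five-membered ring, C7-C9 and C1-C8 drop to a single bond, and C9-C1 rises to a double bond. The step drawn here, read from left to right, is a hetero-Diels-Alder reaction of a diene with a heterodienophile. The transition state holds the reacting atoms in a ring of six atoms, and its shape is endo.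

How high is the barrier of this one saddle point? Which kind of energy do we quote, and from which point do we count?

Here the level is ωB97M-V/def2-TZVP//B3LYP-D3(BJ)/def2-SVP in the gas phase, energies are told in electronic energy and a barrier is measured from the separated molecules, save where something else is named. Our opening number for this saddle point is a barrier of 15.3 kcal/mol at ωB97M-V/def2-TZVP//B3LYP-D3(BJ)/def2-SVP in the gas phase, in electronic energy, above the separated molecules.

What happens when the vibrations enter the count? The calculation has a barrier of 16.9 kcal/mol at ωB97M-V/def2-TZVP//B3LYP-D3(BJ)/def2-SVP in the gas phase, in electronic energy with zero-point energy, above the separated molecules. The enthalpy of activation is the enthalpy difference between the saddle point and its starting point, with the thermal energy and the pressure-volume term included. For our step we write a barrier of 16.2 kcal/mol at ωB97M-V/def2-TZVP//B3LYP-D3(BJ)/def2-SVP in the gas phase, in enthalpy, above the separated molecules.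

And the free energy? Next on the board goes a barrier of 30.4 kcal/mol at ωB97M-V/def2-TZVP//B3LYP-D3(BJ)/def2-SVP in the gas phase, in free energy (harmonic, 1 atm), above the separated molecules. What do the low modes do to that number? We now have a barrier of 31.0 kcal/mol at ωB97M-V/def2-TZVP//B3LYP-D3(BJ)/def2-SVP in the gas phase, in free energy (low modes after Grimme, 1 atm), above the separated molecules. And the standard state? The saddle point stands at a barrier of 28.5 kcal/mol at ωB97M-V/def2-TZVP//B3LYP-D3(BJ)/def2-SVP in the gas phase, in free energy (harmonic, 1 M), above the separated molecules. With the low modes treated as well, we note a barrier of 29.1 kcal/mol at ωB97M-V/def2-TZVP//B3LYP-D3(BJ)/def2-SVP in the gas phase, in free energy (low modes after Grimme, 1 M), above the separated molecules.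

Now the starting point of the count. Is there a second place to count from? A second start gives a barrier of 18.9 kcal/mol at ωB97M-V/def2-TZVP//B3LYP-D3(BJ)/def2-SVP in the gas phase, in electronic energy, above the complex of the two partners. The same start carries a barrier of 21.9 kcal/mol at ωB97M-V/def2-TZVP//B3LYP-D3(BJ)/def2-SVP in the gas phase, in free energy (harmonic, 1 M), above the complex of the two partners. How far apart do the two zeros lie? Counted from the complex of the two partners the barrier in electronic energy at B3LYP-D3(BJ)/def2-SVP in the gas phase is 6.3 kcal/mol higher than counted from the separated molecules. Keep basis-set superposition in mind: with a double-zeta basis, partners that sit close use each other's basis functions, so the complex and the saddle point both come out a few kcal/mol too low relative to the separated molecules.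

Where does the step lead? The step has a -1.6 kcal/mol reaction energy at ωB97M-V/def2-TZVP//B3LYP-D3(BJ)/def2-SVP in the gas phase, in electronic energy, between the minima at the two ends of the path. The path shows a 6.4 kcal/mol reaction energy at B3LYP-D3(BJ)/def2-SVP in the gas phase, in electronic energy, between the minima at the two ends of the path.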